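Question: how high is the barrier of the step below at each level of theory, with all the structures taken from one optimisation, and how far does each number differ from that of the optimisation's own level?

In the step `[N-:8]=[N+:4]=[O:2].C/[CH:1]=[CH:9]\CC#N>>C[C@@H:1]1[N:8]=[N:4][O:2][C@@H:9]1CC#N`, the alkene carbon C1 carries a methyl group and one hydrogen, while C9 carries one hydrogen and a methylene group that bears the cyano group. In the other reactant, O2 stands at one end of the chain, N4 in the centre with a positive formal charge, and N8 at the far end with a negative formal charge. O2-C9 forms and N8-C1 forms, so the product has a five-membered ring of O2, N4, N8, C1 and C9. O2-N4 drops to a single bond, and C9-C1 drops to a single bond. As drawn, from left to right, this step is a 1,3-dipolar cycloaddition of nitrous oxide to an alkene.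

The saddle point and the minima on both sides were optimised at B3LYP-D3(BJ)/def2-SVP, and every other level is a single point on those geometries. At the saddle point the reacting atoms form a ring of five atoms. How high is the barrier at the geometry's own level? What does each single point give? What follows is electronic energy at B3LYP-D3(BJ)/def2-SVP in the gas phase, with each barrier counted from the separated molecules, wherever nothing else is named. The calculation gives a barrier of 23.3 kcal/mol above the separated molecules, in electronic energy at B3LYP-D3(BJ)/def2-SVP in the gas phase.

The single point that changes only the basis set yields a barrier of 20.9 kcal/mol above the separated molecules, in electronic energy at B3LYP-D3(BJ)/6-31G(d)//B3LYP-D3(BJ)/def2-SVP in the gas phase. A change of both functional and basis set brings a barrier of 26.4 kcal/mol above the separated molecules, in electronic energy at PBE0-D3(BJ)/def2-TZVP//B3LYP-D3(BJ)/def2-SVP in the gas phase. With that basis set and the next functional, the saddle point stands at a barrier of 31.3 kcal/mol above the separated molecules, in electronic energy at M06-2X/def2-TZVP//B3LYP-D3(BJ)/def2-SVP in the gas phase. The remaining level, with a functional and a basis set of its own, has a barrier of 28.2 kcal/mol above the separated molecules, in electronic energy at ωB97X-D/6-311+G(d,p)//B3LYP-D3(BJ)/def2-SVP in the gas phase.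

What of the two ends of the step? The geometry's own level has a reaction energy of -8.9 kcal/mol between the separate, relaxed molecules of the two sides, in electronic energy at B3LYP-D3(BJ)/def2-SVP in the gas phase. The single point with the changed basis set has a reaction energy of -13.8 kcal/mol between the separate, relaxed molecules of the two sides, in electronic energy at B3LYP-D3(BJ)/6-31G(d)//B3LYP-D3(BJ)/def2-SVP in the gas phase. The next single point gives a reaction energy of -11.6 kcal/mol between the separate, relaxed molecules of the two sides, in electronic energy at PBE0-D3(BJ)/def2-TZVP//B3LYP-D3(BJ)/def2-SVP in the gas phase. After it comes a reaction energy of -11.8 kcal/mol between the separate, relaxed molecules of the two sides, in electronic energy at M06-2X/def2-TZVP//B3LYP-D3(BJ)/def2-SVP in the gas phase. The remaining level yields a reaction energy of -12.1 kcal/mol between the separate, relaxed molecules of the two sides, in electronic energy at ωB97X-D/6-311+G(d,p)//B3LYP-D3(BJ)/def2-SVP in the gas phase.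

How far does each barrier differ from that of the geometry's own level? Taking the levels in the same order, in electronic energy in the gas phase, the change from B3LYP-D3(BJ)/def2-SVP to B3LYP-D3(BJ)/6-31G(d)//B3LYP-D3(BJ)/def2-SVP lowers the barrier, counted from the separated molecules, by 2.4 kcal/mol. Next, in electronic energy in the gas phase, the change from B3LYP-D3(BJ)/def2-SVP to PBE0-D3(BJ)/def2-TZVP//B3LYP-D3(BJ)/def2-SVP raises the barrier, counted from the separated molecules, by 3.1 kcal/mol. For the level that shares its basis set, in electronic energy in the gas phase, the change from B3LYP-D3(BJ)/def2-SVP to M06-2X/def2-TZVP//B3LYP-D3(BJ)/def2-SVP raises the barrier, counted from the separated molecules, by 8.0 kcal/mol. Finally, in electronic energy in the gas phase, the change from B3LYP-D3(BJ)/def2-SVP to ωB97X-D/6-311+G(d,p)//B3LYP-D3(BJ)/def2-SVP raises the barrier, counted from the separated molecules, by 4.9 kcal/mol.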